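`COC(=O)C[S:3]C.CC(C)[C:8](=[O:4])[O:7][OH:2]`

Two groups sit on the sulfur S3 of the sulfide `COC(=O)C[S:3]C`: a methyl group and a methylene group, and that methylene carbon carries the methyl ester, which places the ester group one carbon away from S3. S3 is bonded to these two carbon atoms alone. In the peracid `CC(C)[C:8](=[O:4])[O:7][OH:2]` the reacting atoms form a chain. The carbonyl carbon C8 bears an isopropyl group, the doubly bonded oxygen O4 and the peroxy oxygen O7; O7 is bonded to O2, and O2 bears the hydrogen H2. The reaction as drawn is `COC(=O)C[S:3]C.CC(C)[C:8](=[O:4])[O:7][OH:2]>>COC(=O)C[S@:3](C)=[O:2].CC(C)[C:8]([OH:4])=[O:7]`. As drawn, from left to right, this step is an oxidation of a sulfide or thiophene at sulfur by a peracid.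

Two bonds form, two break, and two change their order. On the sulfide, one change takes place: S3-O2 forms, the one bond that joins an atom of the sulfide to an atom of the peracid. O2 is the oxygen that passes to sulfur, and it gives up both of its bonds in the peracid: O2-O7 breaks and O2-H2 breaks. The hydrogen H2 stays with the acid part of the peracid, where H2-O4 forms, so it lands on the oxygen drawn as the carbonyl oxygen of the peracid. The two oxygens on C8 exchange their roles: C8-O4 drops to a single bond and O7-C8 rises to a double bond. What is new in the products is the oxygen on S3, which now bears O2 beside its two carbon groups and is drawn with a defined configuration, and the hydroxyl group at O4 of the carboxylic acid.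

Gas phase, electronic energies, barriers from the separated molecules; the geometries come from B3LYP-D3(BJ)/def2-SVP. At B3LYP-D3(BJ)/def2-SVP this step's barrier is 2.2 kcal/mol, at B3LYP-D3(BJ)/def2-TZVP 4.4 kcal/mol: a move by +2.2 kcal/mol. Its class, 56 steps computed alike, has a median of +0.6 kcal/mol for that change, with eight of ten from -0.8 kcal/mol to +2.1 kcal/mol: this step lies over the upper end of that span. Add the class's median to a barrier at B3LYP-D3(BJ)/def2-SVP: in eight of ten or more of these steps the sum lay within 1.5 kcal/mol of the barrier at B3LYP-D3(BJ)/def2-TZVP; on a next step of the class allow for as much. Held against this step: the sum, 2.8 kcal/mol, lies 1.6 kcal/mol from the barrier at B3LYP-D3(BJ)/def2-TZVP, 4.4 kcal/mol: outside the allowance.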